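I start with what is drawn. The reactant is `CN(C)/[CH:5]=[CH:8]/COC/[CH:2]=[CH:3]/[CH:4]=[CH2:9]`. One end is a butadiene unit: C9, C4, C3, C2. C9 is a terminal methylene. C2 carries the chain. The other end is the double bond between C5 and C8. C5 bears the dimethylamino group. C8 bears the other end of the chain. The chain itself is a methylene, an oxygen and another methylene, three atoms from C2 to C8.

Now the product, `CN(C)[C@H:5]1[CH2:9][CH:4]=[CH:3][C@@H:2]2COC[C@@H:8]21`. C9-C5 forms. C2-C8 forms. C4-C3 rises to a double bond. C9-C4 drops to a single bond. C3-C2 drops to a single bond. C5-C8 drops to a single bond. So the diene and the alkene close a six-membered carbon ring. The chain, with C2 and C8, makes a five-membered ring that holds the oxygen. The two rings share C2-C8. The path I follow is the cis one.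

What would one expect from the structures alone? The forecaster reasoned that the carbon next but one to nitrogen, C8, should be the end of the alkene that engages the diene. It reasoned that the three-atom chain should also bring C8 to C2. The forecaster concluded that C2-C8 would change before C9-C5. It expected both bonds to close in a single stage, with no intermediate between them. The forecaster thought the diene had no acceptor group and the alkene carried a donor, so the barrier should lie above that of an activated case. It expected the chain to give some of that back. The forecaster pictured the transition state as central on the path.

Now I walk the path. Two conventions before any number. First, bond orders are Wiberg bond orders in the IAO basis. Second, unless something else is named, an energy here is an electronic energy at B3LYP-D3(BJ)/def2-SVP in the gas phase, and a barrier is counted from the minimum at the reactant end of the path.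

Where is the top, and where do the two new bonds stand there? In the calculation, at 42% of the stretch of the path in which the bonds change the electronic energy at B3LYP-D3(BJ)/def2-SVP in the gas phase is 24.6 kcal/mol above the minimum at the reactant end of the path, with C9-C5 at 2.50 Å (bond order 0.28), C2-C8 at 2.03 Å (0.50). That point is the saddle itself: the transition state comes at 42% of the stretch of the path in which the bonds change. I commit to the comparison of the two bonds there: C2-C8 is further along than C9-C5 at the transition state.

Position on the path comes next. The blind forecast that the transition state would be central does not hold: judged by how far the bond changes have come, the transition state is early.

How high is the climb? The path's own top is a barrier in electronic energy above the minimum at the reactant end of the path at B3LYP-D3(BJ)/def2-SVP in the gas phase that comes to 24.6 kcal/mol. A single-point energy on the same geometries yields a barrier in electronic energy above the minimum at the reactant end of the path at ωB97M-V/def2-TZVP//B3LYP-D3(BJ)/def2-SVP in the gas phase that comes to 28.4 kcal/mol. As for the height, the blind forecast of 24.0 kcal/mol for the barrier in electronic energy above the minimum at the reactant end of the path at B3LYP-D3(BJ)/def2-SVP in the gas phase came out 0.6 kcal/mol too low, which counts as a hit.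

Next I ask about the sequence of the two closures. For one of them, C2-C8 reaches half of its change at 42% of the stretch of the path in which the bonds change. For its partner, C9-C5 reaches half of its change at 59% of that stretch. The blind forecast that C2-C8 would change before C9-C5 along the path holds: along the path C2-C8 changes before C9-C5.

Is there a pause anywhere between the two? On the number of stages, the forecast that the path would run in one stage holds: along the path the bonds change in one stage.

I finish at the product end. What I look at there is C9-C5 and C2-C8, both bonds of the new carbon ring, and the energy against the starting minimum. Close to the end of the stretch, at 96% of the stretch of the path in which the bonds change the electronic energy at B3LYP-D3(BJ)/def2-SVP in the gas phase is 11.9 kcal/mol below the minimum at the reactant end of the path, with C9-C5 at 1.76 Å (bond order 0.88), C2-C8 at 1.58 Å (0.95).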